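The first thought on seeing this step, `CC(C)C[C:1](/[CH:8]=[C:9](/C)[O:6][CH:2]=O)=[O:7]>>CC(C)C/[C:1](=[CH:8]/[C:9](C)=[O:6])[O:7][CH:2]=O`, goes to the formyl carbon C2 and to the two oxygens O6 and O7 that share it across the drawing. As drawn, from left to right, this step is a 1,5-shift of an acyl group between the two oxygens of an enol ester of a 1,3-dicarbonyl compound. On the left C2 is bonded to O6, the oxygen on C9; C9 also carries the methyl group, and a double bond joins it to C8. C8 is joined to C1, which bears the isobutyl group and the ketone oxygen O7. On the right C2 is bonded to O7, and the ketone oxygen is O6 on C9. O7-C2 forms and O6-C2 breaks; in the same step C1-C8 rises to a double bond, C9-O6 rises to a double bond, O7-C1 drops to a single bond and C8-C9 drops to a single bond. That much is connectivity, and a discussion of this case has to keep it apart from what was inferred and from what was computed.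

The forecaster pictured O7 attacking C2 as a nucleophile while O6-C2 loosened. The forecaster reasoned that the two sides were the same kind of ester and that the step would be thermoneutral, so the transition state should sit centrally. It expected a tetrahedral-like carbon at C2 with both partial bonds stretched, the forming one slightly longer than the breaking one. On the height of the barrier, the forecaster thought a ketone oxygen only a modest nucleophile and a formate carbon only a modest electrophile. It reasoned that the loop of atoms should be preorganized for attack and that charge separation should be small across the enone bridge. It expected the formyl group to leave C2 more open to attack than a larger acyl carbon would be. The forecaster concluded that this balance would fix the height of the barrier.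

What follows is electronic energy with zero-point energy at M06-2X/def2-TZVP on geometries from B3LYP-D3(BJ)/def2-SVP in the gas phase wherever nothing else is named, with each barrier counted from the reactant at its lowest located minimum. The calculation arrives at a barrier of 13.1 kcal/mol in electronic energy with zero-point energy above the reactant at its lowest located minimum at M06-2X/def2-TZVP//B3LYP-D3(BJ)/def2-SVP in the gas phase. The blind forecast of 25.0 kcal/mol for the barrier in electronic energy with zero-point energy above the reactant at its lowest located minimum at M06-2X/def2-TZVP//B3LYP-D3(BJ)/def2-SVP in the gas phase was 11.9 kcal/mol too high. For the step as a whole the computed result is a reaction energy in electronic energy with zero-point energy between the separate, relaxed molecules of the two sides at M06-2X/def2-TZVP//B3LYP-D3(BJ)/def2-SVP in the gas phase that comes to -0.7 kcal/mol.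

The geometry comes next, beginning with the link that the formyl group leaves. The optimised reactant has O6-C2 at 1.36 Å at the reactant end of the path. The same link appears as O6-C2 at 1.67 Å at the transition state. The forecast of 1.85 Å for O6-C2 was 0.18 Å too long. The new link to the formyl carbon ends as O7-C2 at 1.37 Å at the product end of the path. Its computed value at the saddle of the path is O7-C2 at 1.66 Å at the transition state. The forecast of 1.90 Å for O7-C2 was 0.24 Å too long.

Lengths alone leave open how the electrons are shared out over the atoms of the chain. The bond orders are of Wiberg's kind, in the IAO basis and the charges are IAO charges, at B3LYP-D3(BJ)/def2-SVP. The two links at the formyl carbon carry a bond order of 0.55 for O7-C2 at the transition state and a bond order of 0.55 for O6-C2. The chain between them carries a bond order of 1.35 for C1-C8 and a bond order of 1.37 for C9-O6. Its other two links carry a bond order of 1.37 for O7-C1 and a bond order of 1.37 for C8-C9. Measured against the two ends of the path, O7-C2 has covered 54% of the way to its product bond order, and O6-C2 has covered 48% of the way to its product bond order. The two forming and breaking bonds have made 51% of their change in bond order on average. The calculation assigns the step a synchronicity of 0.94 at the transition state. Along the path the bonds change in one stage. As for the position of the saddle on the path, the blind forecast that the transition state would be central holds: this is a central transition state.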